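Exam question: in the step `C[C:8](=O)[O:5]/[CH:2]=[CH:7]\[C:6](c1ccc(F)cc1)=[O:4]>>C[C:8](=O)[O:4]/[C:6](c1ccc(F)cc1)=[CH:7]\[CH:2]=[O:5]`, which bonds change between the labelled atoms, what barrier does the calculation give, and what is to be allowed for on a next step of its class?

C8 is the carbonyl carbon of an acetyl group: it bears a methyl group and an unlabelled carbonyl oxygen, and its third bond goes to O5. O5 sits on C2, a vinylic carbon with one hydrogen. C2 is double-bonded to C7, which also carries one hydrogen and is joined to C6. C6 is a ketone carbon: it bears O4 as its carbonyl oxygen and a para-fluorophenyl group. In the reactant `C[C:8](=O)[O:5]/[CH:2]=[CH:7]\[C:6](=[O:4])c1ccc(F)cc1`, O5 and C6 stand cis across the double bond between C2 and C7, so the chain O5, C2, C7, C6, O4 has the acetyl group at one end and a carbonyl oxygen at the other.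

As drawn, from left to right, this step is a 1,5-shift of an acyl group between the two oxygens of an enol ester of a 1,3-dicarbonyl compound.

O4 is the atom that takes up the acetyl group: the O4-C8 bond forms and the O5-C8 bond breaks. C8 keeps its methyl group and its unlabelled oxygen. Along the chain, O4-C6 drops to a single bond, C6-C7 rises to a double bond, C7-C2 drops to a single bond and C2-O5 rises to a double bond. New in the product `C[C:8](=O)[O:4]/[C:6](=[CH:7]\[CH:2]=[O:5])c1ccc(F)cc1` are the ester link at O4, the double bond between C6 and C7, with O4 and C2 cis across it, and an aldehyde group in which C2 bears one hydrogen and O5. C6 now bears the ester oxygen O4 beside its para-fluorophenyl group.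

Electronic energies in the gas phase, barriers from the reactant at its lowest located minimum; both levels on geometries from B3LYP-D3(BJ)/def2-SVP. At M06-2X/def2-TZVP this step's barrier is 18.2 kcal/mol, at ωB97M-V/def2-TZVP 16.1 kcal/mol: a move by -2.1 kcal/mol. That move has a median of -2.1 kcal/mol in its class (160 steps computed alike) and runs from -2.6 kcal/mol to -1.7 kcal/mol in eight of ten: this step lies inside that span. In eight of ten or more of these steps the class's median, added to the barrier at M06-2X/def2-TZVP, gave the barrier at ωB97M-V/def2-TZVP to within 0.5 kcal/mol: on a next step of the class computed alike allow for that much. Tried on this step: 16.1 kcal/mol expected, 16.1 kcal/mol found at ωB97M-V/def2-TZVP: off by 0.0 kcal/mol, inside the allowance.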